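On seeing `C=[C:9]([CH:8]=O)/[C:1](N)=[CH:5]/O` next to `C=[C:9]=[C:1](N)[C@@H:5](O)[CH:8]=O`, the forecaster thought of a shift of the formyl group across a frame of three carbon atoms. The drawn structures give the outline. C8 is the formyl carbon; it is attached to C9 in the reactant and to C5 in the product. C9-C8 breaks and C5-C8 forms. C9 carries the terminal methylene group, C1 the amino group and C5 the hydroxyl group. In the product C9 is the middle carbon of an allene, and C5 has become a saturated stereocentre. The reacting atoms C9, C1, C5 and C8 close a ring of four atoms at the transition state.

The forecaster pictured C8 bridging C9 and C5 at the saddle point. It reasoned that a migration of this kind should be costly, since the migrating group would leave with electron density drawn toward it, and that the three-carbon fragment would then take on cationic character. The forecaster argued that the amino and hydroxyl groups should soften this cost by supporting a delocalised positive charge, and that the formyl group should accept the electron pair it carries along. Even so, a high barrier was expected. The forecaster reasoned further that the product would give up a conjugated arrangement for an allene and a plain hydroxy aldehyde, so that the step should cost energy overall. From this it inferred that the transition state should lie toward the product side, with the new bond already advanced. Both partial bonds were expected to be long, and the forming one was expected to be somewhat shorter than the breaking one.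

The calculation locates one saddle point for the shift, with a single imaginary frequency of 660i cm-1, and the path has a single stage. The geometry of the bridge comes next. For the forming bond the calculation gives C5-C8 at 1.72 Å at the transition state, against C5-C8 at 1.53 Å at the product end of the path. On this distance, the blind forecast of 2.10 Å for C5-C8 at the transition state was 0.38 Å too long. For the breaking bond the calculation gives C9-C8 at 1.75 Å, against C9-C8 at 1.50 Å at the reactant end of the path. On this second distance, the blind forecast of 2.20 Å for C9-C8 at the transition state was 0.45 Å too long.

How far each bond has come is a question of bond orders as well as of lengths. A note on definitions is needed here: charges are IAO charges and bond orders are Wiberg bond orders in the IAO basis, at B3LYP-D3(BJ)/def2-SVP. The calculation gives a bond order of 0.70 for C5-C8 at the transition state and a bond order of 0.65 for C9-C8. Put as progress, C5-C8 stands at 74% of its change in bond order, whereas C9-C8 stands at 36% of its change in bond order. Within the frame, the calculation gives a bond order of 1.18 for C1-C9 and a bond order of 1.06 for C1-C5. The migrating carbon carries a charge of 0.25 e on C8 at the reactant end of the path and a charge of 0.19 e on C8 at the transition state. For the pair of bonds at C8, on average the two forming and breaking bonds stand at 55% of their change in bond order, and the calculation assigns a synchronicity of 0.66 at the transition state. As to where the saddle point lies along the path, the blind forecast that the transition state would be late does not hold: the transition state is central.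

The energies remain. By way of convention, energies are given in electronic energy at ωB97M-V/def2-TZVP//B3LYP-D3(BJ)/def2-SVP in the gas phase, unless something else is named, and a barrier is counted from the minimum at the reactant end of the path. Between the two ends the calculation gives an 18.5 kcal/mol reaction energy in electronic energy between the minima at the two ends of the path at ωB97M-V/def2-TZVP//B3LYP-D3(BJ)/def2-SVP in the gas phase. For the climb to the four-membered saddle point it gives a barrier of 58.2 kcal/mol in electronic energy above the minimum at the reactant end of the path at ωB97M-V/def2-TZVP//B3LYP-D3(BJ)/def2-SVP in the gas phase. On the height of this climb, the blind forecast of 42.0 kcal/mol for the barrier in electronic energy above the minimum at the reactant end of the path at ωB97M-V/def2-TZVP//B3LYP-D3(BJ)/def2-SVP in the gas phase was 16.2 kcal/mol too low.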